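Question: for the rearrangement `C[C:5]1=[CH:4][C:3](=O)[CH2:8]N1>>C[C:5]1([CH:4]=[C:3]=O)N[CH2:8]1`, how high is the barrier, and what does each other level of theory do to that number?

C8-C5 forms and C8-C3 breaks. These are the only two bonds made or lost as drawn, and both involve the methylene carbon C8. In the reactant `C[C:5]1=[CH:4][C:3](=O)[CH2:8]N1`, C8 stands in a five-membered ring between the ring nitrogen and the carbonyl carbon C3. C5 carries the methyl group and is joined to the same nitrogen. When C8 leaves its carbonyl neighbour and attaches to the methyl-bearing carbon, it stays on nitrogen, so a three-membered ring of carbon, carbon and nitrogen closes in the product `C[C:5]1([CH:4]=[C:3]=O)[CH2:8]N1`. C3-C4 rises to a double bond, and C5-C4 drops to a single bond. What was the ring carbonyl thereby ends as a chain of cumulated double bonds hanging from C5. At the saddle point the reacting atoms C8, C3, C4 and C5 form a ring of four atoms.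

Three things are open. How high does this saddle point lie above the reactant minimum? What does the dispersion term contribute to that height? What does a single point at another level on the same optimised structures do to it?

An energy needs its convention stated: the level is B3LYP-D3(BJ)/def2-SVP in the gas phase and the energies are given in electronic energy, unless something else is named; a barrier is counted from the minimum at the reactant end of the path.

The shifts come ahead of the barriers themselves. Starting with the dispersion correction, at B3LYP-D3(BJ)/def2-SVP, in electronic energy, the D3(BJ) dispersion term moves the barrier, counted from the minimum at the reactant end of the path, by 0.1 kcal/mol, which counts as about the same. Turning next to the other method and its own basis set, in electronic energy in the gas phase, the change from B3LYP-D3(BJ)/def2-SVP to ωB97M-V/def2-TZVP//B3LYP-D3(BJ)/def2-SVP raises the barrier, counted from the minimum at the reactant end of the path, by 2.1 kcal/mol.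

Now the reaction energies, taken in the same order of levels. The two end minima are separated by a reaction energy in electronic energy between the minima at the two ends of the path at B3LYP-D3(BJ)/def2-SVP in the gas phase that comes to 45.0 kcal/mol. Leaving the dispersion term out yields a reaction energy in electronic energy between the minima at the two ends of the path at B3LYP/def2-SVP//B3LYP-D3(BJ)/def2-SVP in the gas phase that comes to 44.7 kcal/mol. The third single point yields a reaction energy in electronic energy between the minima at the two ends of the path at ωB97M-V/def2-TZVP//B3LYP-D3(BJ)/def2-SVP in the gas phase that comes to 40.5 kcal/mol.

As for the barriers themselves, with the saddle point and the minima on both sides kept as optimised at B3LYP-D3(BJ)/def2-SVP, the barrier in electronic energy above the minimum at the reactant end of the path in the gas phase comes to 85.8 kcal/mol at B3LYP-D3(BJ)/def2-SVP, 85.7 kcal/mol at B3LYP/def2-SVP and 87.8 kcal/mol at ωB97M-V/def2-TZVP.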